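`C[N@+:8](c1cccc([N+](=O)[O-])c1)([CH2:9][C:7]#[CH:1])[O-:5]`

Bonds to account for: C1-O5 has to form and C9-N8 has to break, in `C[N@+:8](c1cccc([N+](=O)[O-])c1)([CH2:9][C:7]#[CH:1])[O-:5]>>C[N:8](c1cccc([N+](=O)[O-])c1)[O:5][CH:1]=[C:7]=[CH2:9]`. As drawn, from left to right, this step is a [2,3] shift of propargylamine N-oxides to O-allenyl hydroxylamines.

Reactant, atom by atom. N8 has a formal plus charge and four substituents: a methyl group, a phenyl ring with a nitro group meta to N8, the oxygen O5, and the methylene carbon C9. All four are different, and the drawing specifies the configuration at N8. O5 is bonded to N8 alone and has the formal minus charge. C9 bears two hydrogens and links N8 to C7. C7 bears no hydrogen and is triply bonded to C1, the alkyne end, which bears one hydrogen.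

Product side. O5 bridges N8 and C1, and N8 has three substituents: the methyl group, the aryl ring and O5. Neither N8 nor O5 has a formal charge here, and the drawing has no configuration mark at N8. C7-C9 rises to a double bond, with C9 as a methylene end. C1-C7, triple in the reactant, is drawn double in the product. C7 is the middle carbon of an allene, and C1, the carbon at its other end, carries the oxygen.

The structures are the gas-phase ones throughout, and a solvent model is laid on them in single-point calculations; each barrier stands above the reactant at its lowest located minimum; all barriers rest on electronic energies from B3LYP-D3(BJ)/def2-SVP. This step has a barrier of 12.8 kcal/mol in the gas phase and one of 14.4 kcal/mol in a conductor-like polarizable continuum model of acetonitrile: a change of +1.6 kcal/mol. Taking the 36 counted steps of the class together, the shift of the barrier has +2.7 kcal/mol as its median and +1.8 kcal/mol to +4.4 kcal/mol as the span of eight in ten; this step belongs to those counted and lies below that span. Turning to a further step of this class, add 2.7 kcal/mol to the value in the gas phase, and the result estimates that step's barrier in the conductor-like model of acetonitrile; the margin that goes with the estimate is 1.7 kcal/mol (so far does the span reach from its median); the margin is on the shift alone, not on how true the continuum model is; at 1.7 kcal/mol the margin is over half of the median's 2.7 kcal/mol: the rule says which way the barrier shifts rather than how far. On the present step 12.8 kcal/mol plus 2.7 kcal/mol comes out at 15.5 kcal/mol, while the conductor-like model of acetonitrile gives 14.4 kcal/mol, and that leaves 1.1 kcal/mol, inside the margin; the barrier in the gas phase, left as it is, lies 1.6 kcal/mol from the value computed in the conductor-like model of acetonitrile; the margin goes by the span's longer side, so a step past the end that lies nearer the median may still be inside it. This step's gas-phase barrier is better taken from ωB97M-V/def2-TZVP, which on the same geometries gives 22.6 kcal/mol.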